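I look at what sits on the reacting atoms in `C/[N:4]=[N+:9](\C)[N-:5]C(=O)C(F)(F)F.C1CC1[C:3]#[CH:8]>>C[N:4]1[N:9](C)[N:5](C(=O)C(F)(F)F)[CH:8]=[C:3]1C1CC1`. N4 carries a methyl group. N9, the central nitrogen, carries the second methyl group and the formal positive charge. N5 carries the formal negative charge and the trifluoroacetyl group. On the alkyne, C3 carries the cyclopropyl ring and C8 carries a hydrogen.

As drawn, from left to right, this step is a 1,3-dipolar cycloaddition of an azimine to an alkyne.

Two bonds form: N4-C3 and N5-C8. A five-membered ring closes through N4, N9, N5, C8 and C3. N4-N9 drops to a single bond. C3-C8 is drawn triple on the left and double on the right.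

Now I fix my ground. The saddle point and the minima on both sides were optimised at B3LYP-D3(BJ)/def2-SVP, and every other level is a single point on those geometries. What barrier does each level give? What reaction energy? How far does each barrier stand from the barrier at the geometry's own level?

I settle the convention now: unless something else is named, an energy here is an electronic energy at B3LYP-D3(BJ)/def2-SVP in the gas phase, and a barrier is counted from the separated molecules. My reference is a barrier of 6.4 kcal/mol in electronic energy above the separated molecules at B3LYP-D3(BJ)/def2-SVP in the gas phase.

I go through the other levels one at a time. I begin with the level that changes the basis set alone, and the calculation gives a barrier of 5.7 kcal/mol in electronic energy above the separated molecules at B3LYP-D3(BJ)/6-31G(d)//B3LYP-D3(BJ)/def2-SVP in the gas phase. Staying on that basis set, I take a barrier of 8.6 kcal/mol in electronic energy above the separated molecules at M06-2X/6-31G(d)//B3LYP-D3(BJ)/def2-SVP in the gas phase. Back on the basis set of the geometry's own level, I note a barrier of 5.7 kcal/mol in electronic energy above the separated molecules at PBE0-D3(BJ)/def2-SVP//B3LYP-D3(BJ)/def2-SVP in the gas phase. The remaining level has a basis set of its own, and there I find a barrier of 15.0 kcal/mol in electronic energy above the separated molecules at ωB97X-D/def2-TZVP//B3LYP-D3(BJ)/def2-SVP in the gas phase.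

Now the reaction energies, in the same order. My reference here is a -65.9 kcal/mol reaction energy in electronic energy between the separate, relaxed molecules of the two sides at B3LYP-D3(BJ)/def2-SVP in the gas phase. Then I write down a -64.9 kcal/mol reaction energy in electronic energy between the separate, relaxed molecules of the two sides at B3LYP-D3(BJ)/6-31G(d)//B3LYP-D3(BJ)/def2-SVP in the gas phase. Next comes a -69.1 kcal/mol reaction energy in electronic energy between the separate, relaxed molecules of the two sides at M06-2X/6-31G(d)//B3LYP-D3(BJ)/def2-SVP in the gas phase. After that I have a -74.2 kcal/mol reaction energy in electronic energy between the separate, relaxed molecules of the two sides at PBE0-D3(BJ)/def2-SVP//B3LYP-D3(BJ)/def2-SVP in the gas phase. The list closes with a -62.3 kcal/mol reaction energy in electronic energy between the separate, relaxed molecules of the two sides at ωB97X-D/def2-TZVP//B3LYP-D3(BJ)/def2-SVP in the gas phase.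

Now the shifts of the barrier, level by level, in that order again. I begin with the basis set change: in electronic energy in the gas phase, the change from B3LYP-D3(BJ)/def2-SVP to B3LYP-D3(BJ)/6-31G(d)//B3LYP-D3(BJ)/def2-SVP moves the barrier, counted from the separated molecules, by 0.7 kcal/mol, which counts as about the same. Next, in electronic energy in the gas phase, the change from B3LYP-D3(BJ)/def2-SVP to M06-2X/6-31G(d)//B3LYP-D3(BJ)/def2-SVP raises the barrier, counted from the separated molecules, by 2.2 kcal/mol. Then, in electronic energy in the gas phase, the change from B3LYP-D3(BJ)/def2-SVP to PBE0-D3(BJ)/def2-SVP//B3LYP-D3(BJ)/def2-SVP moves the barrier, counted from the separated molecules, by 0.7 kcal/mol, which counts as about the same. Finally, in electronic energy in the gas phase, the change from B3LYP-D3(BJ)/def2-SVP to ωB97X-D/def2-TZVP//B3LYP-D3(BJ)/def2-SVP raises the barrier, counted from the separated molecules, by 8.6 kcal/mol.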